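Two bonds have to be made in `CC(=O)[N-:6][N+:1](C)=[CH2:8].C[C:3]#[C:2]c1ccco1>>CC(=O)[N:6]1[N:1](C)[CH2:8][C:3](C)=[C:2]1c1ccco1`: C8-C3 and N6-C2. Nothing is drawn as breaking outright, yet C8-N1 drops to a single bond, and C3-C2, drawn triple on the left, is drawn double on the right. The product carries a five-membered ring through N1, C8, C3, C2 and N6. The acetyl group stays on N6 and a methyl group on N1, while C3 keeps its methyl group and C2 its furan ring. As drawn, from left to right, this step is a 1,3-dipolar cycloaddition of an azomethine imine to an alkyne.

Before trusting any barrier for this step, what has to be known? The source of the structures comes at the head of that list. The saddle point and the minima on both sides were optimised at B3LYP-D3(BJ)/def2-SVP in the gas phase, and every other level here is a single point on those structures. Throughout, the level is B3LYP-D3(BJ)/def2-SVP in the gas phase, the energies are given in electronic energy and a barrier is counted from the separated molecules, unless something else is named.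

The open questions are plain ones. Is a barrier for this saddle point a property of the structures alone, or does its value hang on the level? In which direction does each change of level act, and by how many kilocalories?

Begin with the single point that keeps the basis set of the optimisation. Set against B3LYP-D3(BJ)/def2-SVP, B3LYP/def2-SVP//B3LYP-D3(BJ)/def2-SVP raises the barrier, counted from the separated molecules, by 10.2 kcal/mol; both barriers are in electronic energy in the gas phase. The sceptic turns next to the basis set. Here, set against B3LYP-D3(BJ)/def2-SVP, B3LYP-D3(BJ)/def2-TZVP//B3LYP-D3(BJ)/def2-SVP raises the barrier, counted from the separated molecules, by 3.6 kcal/mol; both barriers are in electronic energy in the gas phase. One more single point brings in a different functional. For this one, set against B3LYP-D3(BJ)/def2-SVP, M06-2X/def2-TZVP//B3LYP-D3(BJ)/def2-SVP raises the barrier, counted from the separated molecules, by 6.9 kcal/mol; both barriers are in electronic energy in the gas phase.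

A shift is a difference and nothing else, so the barriers themselves still have to be brought in, in the same order. What is the reference value? The saddle point stands at a barrier that comes to 7.8 kcal/mol above the separated molecules, in electronic energy at B3LYP-D3(BJ)/def2-SVP in the gas phase. Then comes a barrier that comes to 18.0 kcal/mol above the separated molecules, in electronic energy at B3LYP/def2-SVP//B3LYP-D3(BJ)/def2-SVP in the gas phase. The next entry is a barrier that comes to 11.4 kcal/mol above the separated molecules, in electronic energy at B3LYP-D3(BJ)/def2-TZVP//B3LYP-D3(BJ)/def2-SVP in the gas phase. The remaining single point yields a barrier that comes to 14.7 kcal/mol above the separated molecules, in electronic energy at M06-2X/def2-TZVP//B3LYP-D3(BJ)/def2-SVP in the gas phase.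

The other end of the path needs the same scrutiny. What separates the ring product from the two starting molecules at each level? The calculation starts from a reaction energy that comes to -60.6 kcal/mol between the separate, relaxed molecules of the two sides, in electronic energy at B3LYP-D3(BJ)/def2-SVP in the gas phase. Beside it stands a reaction energy that comes to -50.3 kcal/mol between the separate, relaxed molecules of the two sides, in electronic energy at B3LYP/def2-SVP//B3LYP-D3(BJ)/def2-SVP in the gas phase. Next comes a reaction energy that comes to -51.5 kcal/mol between the separate, relaxed molecules of the two sides, in electronic energy at B3LYP-D3(BJ)/def2-TZVP//B3LYP-D3(BJ)/def2-SVP in the gas phase. The remaining entry is a reaction energy that comes to -55.8 kcal/mol between the separate, relaxed molecules of the two sides, in electronic energy at M06-2X/def2-TZVP//B3LYP-D3(BJ)/def2-SVP in the gas phase.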